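`COC[N:6]=[N+:4]=[N-:5].O=[N+]([O-])[C:3]1=[CH:9]CCC1`

Look at the ring of five reacting atoms at the saddle point of this step, N6, N4, N5, C9 and C3, and read them off the drawing: `COC[N:6]=[N+:4]=[N-:5].O=[N+]([O-])[C:3]1=[CH:9]CCC1>>COC[N:6]1[N:4]=[N:5][C@@H:9]2CCC[C@:3]12[N+](=O)[O-]`.

The step drawn here, read from left to right, is a 1,3-dipolar cycloaddition of an azide to an alkene.

What can you see in the structures alone? The azide carries a methoxymethyl group on N6, and its chain of nitrogens runs N6, N4, N5. The double bond between C3 and C9 belongs to a five-membered ring of carbon atoms, and C3 also bears the nitro group. Which bonds must change? N6-C3 forms and N5-C9 forms, two new bonds. N6-N4 drops to a single bond, and C3-C9 drops to a single bond. In the product, a second five-membered ring, holding three nitrogens, shares the C3-C9 edge with the carbon ring.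

Where do the structures come from? The saddle point and the minima on both sides were optimised at B3LYP-D3(BJ)/def2-SVP in the gas phase. Every other level you meet today is a single point on those structures. Now you have three questions. How high is the barrier at each level? What is the reaction energy at each level? And how far does each barrier stand from the one at the geometry's own level?

Energies are given in electronic energy at B3LYP-D3(BJ)/def2-SVP in the gas phase, unless something else is named, and a barrier is counted from the separated molecules.

Take the barrier. The calculation gives a barrier of 8.6 kcal/mol in electronic energy above the separated molecules at B3LYP-D3(BJ)/def2-SVP in the gas phase. The first single point yields a barrier of 8.9 kcal/mol in electronic energy above the separated molecules at B3LYP-D3(BJ)/6-31G(d)//B3LYP-D3(BJ)/def2-SVP in the gas phase. Next comes a barrier of 15.4 kcal/mol in electronic energy above the separated molecules at B3LYP-D3(BJ)/def2-TZVP//B3LYP-D3(BJ)/def2-SVP in the gas phase. What about the other two levels? You find a barrier of 12.2 kcal/mol in electronic energy above the separated molecules at M06-2X/6-31G(d)//B3LYP-D3(BJ)/def2-SVP in the gas phase. The last one yields a barrier of 19.3 kcal/mol in electronic energy above the separated molecules at ωB97X-D/def2-TZVP//B3LYP-D3(BJ)/def2-SVP in the gas phase.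

Now turn to the product side of the step. You start from a reaction energy in electronic energy between the separate, relaxed molecules of the two sides at B3LYP-D3(BJ)/def2-SVP in the gas phase that comes to -35.5 kcal/mol. The first single point yields a reaction energy in electronic energy between the separate, relaxed molecules of the two sides at B3LYP-D3(BJ)/6-31G(d)//B3LYP-D3(BJ)/def2-SVP in the gas phase that comes to -35.0 kcal/mol. Next comes a reaction energy in electronic energy between the separate, relaxed molecules of the two sides at B3LYP-D3(BJ)/def2-TZVP//B3LYP-D3(BJ)/def2-SVP in the gas phase that comes to -26.2 kcal/mol. Then you find a reaction energy in electronic energy between the separate, relaxed molecules of the two sides at M06-2X/6-31G(d)//B3LYP-D3(BJ)/def2-SVP in the gas phase that comes to -41.4 kcal/mol. The last one yields a reaction energy in electronic energy between the separate, relaxed molecules of the two sides at ωB97X-D/def2-TZVP//B3LYP-D3(BJ)/def2-SVP in the gas phase that comes to -33.7 kcal/mol.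

Back to the barrier: how far does each level stand from the reference? Taking the levels in the same order, with B3LYP-D3(BJ)/def2-SVP as the reference, B3LYP-D3(BJ)/6-31G(d)//B3LYP-D3(BJ)/def2-SVP moves the barrier, counted from the separated molecules, by no more than 0.3 kcal/mol, which counts as about the same, in electronic energy in the gas phase. Next, with B3LYP-D3(BJ)/def2-SVP as the reference, B3LYP-D3(BJ)/def2-TZVP//B3LYP-D3(BJ)/def2-SVP gives a barrier, counted from the separated molecules, that is 6.8 kcal/mol higher, in electronic energy in the gas phase. Then, with B3LYP-D3(BJ)/def2-SVP as the reference, M06-2X/6-31G(d)//B3LYP-D3(BJ)/def2-SVP gives a barrier, counted from the separated molecules, that is 3.6 kcal/mol higher, in electronic energy in the gas phase. Finally, with B3LYP-D3(BJ)/def2-SVP as the reference, ωB97X-D/def2-TZVP//B3LYP-D3(BJ)/def2-SVP gives a barrier, counted from the separated molecules, that is 10.7 kcal/mol higher, in electronic energy in the gas phase.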